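`N#CC[N:7]=[N+:2]=[N-:4].Br[C:8]#[CH:1]`

Two bonds have to be made: N7-C8 forms and N4-C1 forms. Nothing on my list of bonds breaks. I read the partners. The azide is `N#CC[N:7]=[N+:2]=[N-:4]`, with a cyanomethyl group on N7. The alkyne is `Br[C:8]#[CH:1]`, with bromine on C8 and hydrogen on C1. The substituted nitrogen goes to the brominated carbon, the terminal nitrogen to the carbon that bears hydrogen. The product is `N#CC[n:7]1[n:2][n:4][cH:1][c:8]1Br`, a ring of five atoms as drawn. At the saddle point the reacting atoms also form a ring of five atoms.

What do I want to know? How high is the barrier? And which barrier do I mean, in which kind of energy, and counted from where?

I fix a convention before any energy: the level is ωB97M-V/def2-TZVP//B3LYP-D3(BJ)/def2-SVP in the gas phase and the energies are given in electronic energy, unless something else is named; a barrier is counted from the separated molecules. With that settled, the calculation finds a barrier of 18.9 kcal/mol in electronic energy above the separated molecules at ωB97M-V/def2-TZVP//B3LYP-D3(BJ)/def2-SVP in the gas phase. That is my reference number.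

Now I walk through the kinds of energy, one at a time. Zero-point energy comes next: going from electronic energy to electronic energy with zero-point energy at B3LYP-D3(BJ)/def2-SVP in the gas phase moves the barrier, counted from the separated molecules, by 0.5 kcal/mol, which counts as about the same. Then the thermal step, where going from electronic energy to enthalpy at B3LYP-D3(BJ)/def2-SVP in the gas phase moves the barrier, counted from the separated molecules, by 0.0 kcal/mol, which counts as about the same. I commit to those two and move on.

What does the free energy do? In the harmonic treatment, going from electronic energy to free energy (harmonic, 1 atm) at B3LYP-D3(BJ)/def2-SVP in the gas phase raises the barrier, counted from the separated molecules, by 11.2 kcal/mol. For the saddle point itself this comes out as a barrier of 30.1 kcal/mol in free energy (harmonic, 1 atm) above the separated molecules at ωB97M-V/def2-TZVP//B3LYP-D3(BJ)/def2-SVP in the gas phase.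

How are the low modes handled? With the other treatment I get a barrier of 30.7 kcal/mol in free energy (low modes after Grimme, 1 atm) above the separated molecules at ωB97M-V/def2-TZVP//B3LYP-D3(BJ)/def2-SVP in the gas phase.

Then the standard state. The standard state of a free energy for dissolved species is an agreed reference concentration of one mole per litre for every species, in place of the reference pressure used for a gas. After that change the harmonic value is a barrier of 28.2 kcal/mol in free energy (harmonic, 1 M) above the separated molecules at ωB97M-V/def2-TZVP//B3LYP-D3(BJ)/def2-SVP in the gas phase. The treatment after Grimme yields a barrier of 28.8 kcal/mol in free energy (low modes after Grimme, 1 M) above the separated molecules at ωB97M-V/def2-TZVP//B3LYP-D3(BJ)/def2-SVP in the gas phase.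

Same saddle point, several numbers. I keep each with its own name.

Now the other question: from where do I count? I change the starting point and keep the saddle point. The computed climb is then a barrier of 21.9 kcal/mol in electronic energy above the complex of the two partners at ωB97M-V/def2-TZVP//B3LYP-D3(BJ)/def2-SVP in the gas phase. In free energy from the same starting point I have a barrier of 24.2 kcal/mol in free energy (harmonic, 1 atm) above the complex of the two partners at ωB97M-V/def2-TZVP//B3LYP-D3(BJ)/def2-SVP in the gas phase.

How far apart do the two zeros lie at the level of the geometry? There, counted from the complex of the two partners the barrier in electronic energy at B3LYP-D3(BJ)/def2-SVP in the gas phase is 4.5 kcal/mol higher than counted from the separated molecules. One caution: in a basis of this size each partner borrows the other's basis functions once the two are close, which lowers the complex and the transition state by a few kcal/mol against the separated molecules (basis-set superposition).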